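Start with what is on the page. The formyl member is drawn as `C/[CH:8]=[CH:6]/[CH:4]=[CH:1]/C=O.FC(F)[CH:9]=[O:7]>>C[C@H:8]1[CH:6]=[CH:4][C@@H:1](C=O)[C@H:9](C(F)F)[O:7]1`, and the methoxy member as `CO/[CH:1]=[CH:4]/[CH:6]=[CH:8]/C.FC(F)[CH:9]=[O:7]>>CO[C@H:1]1[CH:4]=[CH:6][C@@H:8](C)[O:7][C@@H:9]1C(F)F`. The aldehyde partner `[O:7]=[CH:9]C(F)F` is the same in both, with a difluoromethyl group on its carbonyl carbon C9. Each diene has a methyl group on its end carbon C8. The other end carbon, C1, carries the one group that changes: a formyl group in one member, a methoxy group in the other. That group sits directly on an atom that gains a bond. C1-C9 forms and C8-O7 forms, so a six-membered ring closes. C4-C6 rises to a double bond, and C1-C4, C6-C8 and C9-O7 drop to single bonds.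

From these structures alone, the forecaster reasoned that the difluoromethyl group would strip the aldehyde carbonyl of electrons. It thought such a partner would want a diene rich in electrons. The forecaster expected the methoxy group to push electrons into the diene and narrow the orbital gap to the aldehyde. It expected the formyl group to pull electrons out of the diene, which would leave both partners short of electrons. The forecaster concluded that the methoxy member would have the lower barrier and that the gap between the two would be a clear one.

The level is ωB97M-V/def2-TZVP//B3LYP-D3(BJ)/def2-SVP in the gas phase, the energies are given in electronic energy and a barrier is counted from the separated molecules, unless something else is named. Each member's transition state is the exo one; the endo paths are not compared here. The blind forecast that the methoxy member would have the lower barrier does not hold: the barrier in electronic energy above the separated molecules at ωB97M-V/def2-TZVP//B3LYP-D3(BJ)/def2-SVP in the gas phase for the methoxy member, 22.2 kcal/mol, is higher than that for the formyl member, 18.5 kcal/mol. As for the size of the difference, the blind forecast of 5.0 kcal/mol for the gap by which the methoxy member would lie below the other, both barriers taken in electronic energy above the separated molecules at ωB97M-V/def2-TZVP//B3LYP-D3(BJ)/def2-SVP in the gas phase, came out 8.7 kcal/mol too large. In the calculation, the barrier in electronic energy above the separated molecules at ωB97M-V/def2-TZVP//B3LYP-D3(BJ)/def2-SVP in the gas phase of the formyl member lies 3.7 kcal/mol below that of the methoxy member. A second pair of barriers stands beside these: the barrier in electronic energy above the separated molecules at B3LYP-D3(BJ)/def2-SVP in the gas phase for the methoxy member, 15.0 kcal/mol, is higher than that for the formyl member, 11.6 kcal/mol.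

Now the transition states, beginning with the two new bonds and then the atoms at their ends. The charges are IAO charges and the bond orders are of Wiberg's kind, in the IAO basis, at B3LYP-D3(BJ)/def2-SVP. For the new bonds, the two members are about the same in the C1-C9 distance, the C8-O7 distance and the charge on O7, all at the transition state. On C1 itself, where the group sits, the charge on C1 at the transition state of the methoxy member, 0.05 e, is more positive than that at the transition state of the formyl member, -0.22 e. At C8, the end of the diene with the methyl group, the charge on C8 at the transition state of the formyl member, 0.06 e, is more positive than that at the transition state of the methoxy member, 0.03 e.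

How far along the path does each member stand at its transition state? The transition state of the formyl member is early, and the transition state of the methoxy member is central. At the product end of the step, the reaction energy in electronic energy between the separate, relaxed molecules of the two sides at ωB97M-V/def2-TZVP//B3LYP-D3(BJ)/def2-SVP in the gas phase for the methoxy member, -28.3 kcal/mol, is lower than that for the formyl member, -27.1 kcal/mol.

That leaves C9, the carbonyl carbon of the aldehyde, drawn alike in both members. The charge on C9 at the transition state of the formyl member, 0.12 e, is more positive than that at the transition state of the methoxy member, 0.08 e. Does the charge on C9 at the transition state go along with the barrier here?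

In this pair the lower barrier in electronic energy above the separated molecules at ωB97M-V/def2-TZVP//B3LYP-D3(BJ)/def2-SVP in the gas phase goes with the more positive charge on C9 at the transition state.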